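`CC(=O)/[CH:6]=[N+:1](/C)[O-:9].C[C:4]#[C:8]CC#N>>CC(=O)[C@@H:6]1[N:1](C)[O:9][C:4](C)=[C:8]1CC#N`

`CC/[CH:6]=[N+:1](/C)[O-:9].C[C:4]#[C:8]CC#N>>CC[C@H:6]1[N:1](C)[O:9][C:4](C)=[C:8]1CC#N`

One class holds both reactions shown: taken from left to right as drawn, either one is a 1,3-dipolar cycloaddition of a nitrone to an alkyne.

Same in the acetyl member and the ethyl member: two separate molecules on the left-hand side, one on the right. The alkyne partner is identical, with a methyl group on C4 and a cyanomethyl group on C8. In the nitrone partner, C6 is double-bonded to N1; N1 carries a methyl group and a formal positive charge and is bonded to O9, which carries a formal negative charge. The right-hand side is one neutral molecule with a ring of five atoms: C6, N1, O9, C4 and C8. Two new bonds join the partners: C6-C8 and O9-C4. C6-N1 drops to a single bond, and C8-C4 drops to a double bond inside the ring. No connection is gone: each pair of atoms bonded on the left-hand side is still bonded on the right.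

The one change from member to member is the group on C6: acetyl in the acetyl member, ethyl in the ethyl member. On the left-hand side it sits directly on C6, an atom whose bonds change, at the carbon end of the double bond to N1. On the right-hand side it sits on that same atom, now a ring carbon bonded to N1 and C8 and carrying one hydrogen. The atom attached to C6 is a carbonyl carbon in the acetyl member, a methylene carbon in the ethyl member.

Only the level changes; the reaction energies stay electronic and in the gas phase; two reaction energies within 1.0 kcal/mol of each other are too close to call; otherwise the more negative one is named as the lower; for both members the reaction energy is taken between the separate, relaxed molecules of the two sides, right-hand side less left-hand side; the structures of reactants and products were optimised once, at B3LYP-D3(BJ)/def2-SVP, and both levels use them.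

The acetyl member's reaction energy at B3LYP/def2-SVP amounts to -41.4 kcal/mol, the ethyl member's to -42.8 kcal/mol; the two differ by 1.4 kcal/mol, with the ethyl member the lower.

At B3LYP-D3(BJ)/def2-SVP the acetyl member shows a reaction energy of -50.3 kcal/mol, the ethyl member one of -51.2 kcal/mol; the two differ by 0.9 kcal/mol: too close to call.

Subtracting the acetyl member's reaction energy from the ethyl member's gives the energy of a formal exchange: the ethyl member's reaction forwards, the acetyl member's backwards.

As the level changes, the acetyl member's reaction energy shifts by -8.9 kcal/mol, the ethyl member's by -8.4 kcal/mol; with its sign, the difference is -1.4 kcal/mol before and -0.9 kcal/mol after the change, 0.5 kcal/mol apart.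

For 301 pairs from 307 reactions of the class, a reaction energy shifts by 6.6 kcal/mol in the median, a difference by 0.6 kcal/mol (sizes only); eight in ten differences change by 1.3 kcal/mol at most; for the 211 pairs that can be ranked at B3LYP/def2-SVP, the ranking at B3LYP-D3(BJ)/def2-SVP is the same in 178, reversed in none and too close to call in 33; this pair is part of that count.

For one more pair from the class, take the difference as it stands at B3LYP/def2-SVP and use that value at B3LYP-D3(BJ)/def2-SVP: eight pairs out of ten stay within 1.3 kcal/mol; the ranking is kept in 178 of 211 ranked pairs; one reaction energy alone shifts by 6.6 kcal/mol in the median, at least double the 0.6 kcal/mol of a difference; whether either level is right in itself, these counts do not say.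

For this pair the rule is off by 0.5 kcal/mol, a miss within the 1.3 kcal/mol that covers eight pairs in ten; the ethyl member lies lower at B3LYP/def2-SVP, while at B3LYP-D3(BJ)/def2-SVP no lower member can be named.

How often such an estimate holds was counted on some computed cases of the class; for further cases it may hold less often.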